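`FC(F)(F)C[C:5](CC(F)(F)F)=[O+:3][O-:8]`

Two trifluoroethyl groups sit on C5, each attached through its methylene carbon, and each trifluoromethyl carbon stands two bonds from C5. Neither O3 nor O8 bears a hydrogen. The reaction as drawn is `FC(F)(F)C[C:5](CC(F)(F)F)=[O+:3][O-:8]>>FC(F)(F)C[C:5]1(CC(F)(F)F)[O:8][O:3]1`. The step drawn here, read from left to right, is a closure of a carbonyl oxide to a dioxirane.

The reactant, `[O-:8][O+:3]=[C:5](CC(F)(F)F)CC(F)(F)F`, is an open-chain molecule: C5 is joined to O3 by a double bond, O3 carries a formal positive charge, and the terminal O8, bound to O3 alone, carries a formal negative charge. The product, `FC(F)(F)C[C:5]1(CC(F)(F)F)[O:8][O:3]1`, is a three-membered ring of C5, O3 and O8, with no formal charge on any atom. Both sides hold the same atoms, in one molecule each. One bond is new on the product side: C5-O8 forms and closes the ring, joining the negatively charged O8 to the carbon of the double bond. No bond breaks as drawn. C5-O3 drops to a single bond and stays in the ring. C5 is bonded to three atoms in the reactant and to four in the product, and O8 is bonded to one atom in the reactant and to two in the product. The two groups on C5 are identical, so C5 is no stereocentre in the product.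

The class is one in which one molecule becomes another; for both reaction energies the reactant side's energy is taken off the product side's: a difference between the reactant and the product, each at its lowest located minimum; energies, geometries and harmonic frequencies alike come from B3LYP-D3(BJ)/def2-SVP, gas phase. This step's reaction energy: -21.8 kcal/mol in electronic energy, -21.1 kcal/mol with zero-point energy; the correction is +0.7 kcal/mol. Zero-point energy is what vibrations hold even at absolute zero, and the correction is its change from the reactant side to the product side; no molecule is gained or lost here, so the correction reflects stiffer or softer vibrations, not more or fewer of them. Class aside, over 17,607 computed steps in which one molecule becomes another, none larger than 26 non-hydrogen atoms, the corrections centre on a median of 0.0 kcal/mol, with four in five between -0.9 kcal/mol and +1.9 kcal/mol; so the rule by the count of molecules reads, for a step of no known class: its electronic reaction energy unchanged, with 1.9 kcal/mol as the margin. The 32 steps counted for this class have their median correction at +0.6 kcal/mol, and four in five of the corrections lie between +0.3 kcal/mol and +0.8 kcal/mol; this step lies inside that range. The class's own rule puts the reaction energy with zero-point energy of a further step of the class at its electronic reaction energy plus 0.6 kcal/mol, margin 0.3 kcal/mol, that range's farthest reach from its median, which covers at least four in five of the counted steps; the margins told here describe the correction's spread, not the reaction energy's accuracy. This step by the count of molecules: -21.8 kcal/mol unchanged, against -21.1 kcal/mol from the calculation, a gap of 0.7 kcal/mol, inside the count's margin of 1.9 kcal/mol. Worked with the class's median, -21.8 kcal/mol plus 0.6 kcal/mol comes to -21.2 kcal/mol, which lies 0.1 kcal/mol from the computed -21.1 kcal/mol, inside the class's margin of 0.3 kcal/mol; of the two the class's rule lands nearer.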